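`C/[CH:2]=[C:4](/C)[N:9]=[C:6](N)N`

Four atoms carry all the change in this step: C2, C4, N9 and C6, and at the saddle point they form a ring of four. The starting material `C/[CH:2]=[C:4](/C)[N:9]=[C:6](N)N` is an open chain. C2 is the outer carbon of a carbon-carbon double bond and bears a methyl group and a hydrogen. C4 is its partner, with a methyl group of its own and a single bond to N9. N9 is doubly bonded to C6, and C6 holds two amino groups. The product `C[CH:2]1[C:6](N)(N)[N:9]=[C:4]1C` has the chain closed on itself.

Reading one drawing against the other gives the bookkeeping. C6-C2 forms as the new bond. C4-C2 drops to a single bond. C4-N9 rises to a double bond. C6-N9 drops to a single bond. C6 ends with four single bonds, two of them to the amino groups, and the ring nitrogen now has its double bond on the other side.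

As someone who makes compounds and only reads calculations, I have two plain questions. How high is the climb to the point where C2 and C6 meet? And how much does the figure move when the same structures are handed to another method?

A word on conventions comes next: energies are given in electronic energy at B3LYP-D3(BJ)/def2-SVP in the gas phase, unless something else is named, and a barrier is counted from the minimum at the reactant end of the path. The saddle point and the minima on both sides were optimised there, and every other method only re-evaluates those structures.

For the climb itself the calculation gives a barrier of 50.5 kcal/mol in electronic energy above the minimum at the reactant end of the path at B3LYP-D3(BJ)/def2-SVP in the gas phase. What does ring closure cost overall? The calculation gives a reaction energy of 23.1 kcal/mol in electronic energy between the minima at the two ends of the path at B3LYP-D3(BJ)/def2-SVP in the gas phase.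

Now the other methods, one functional at a time. Taking the same functional and basis set with the dispersion term left off, going from B3LYP-D3(BJ)/def2-SVP to B3LYP/def2-SVP//B3LYP-D3(BJ)/def2-SVP, in electronic energy in the gas phase, moves the barrier, counted from the minimum at the reactant end of the path, by 0.2 kcal/mol, which counts as about the same. Its figure for the overall change is a reaction energy of 22.9 kcal/mol in electronic energy between the minima at the two ends of the path at B3LYP/def2-SVP//B3LYP-D3(BJ)/def2-SVP in the gas phase.

With the next functional, going from B3LYP-D3(BJ)/def2-SVP to M06-2X/def2-TZVP//B3LYP-D3(BJ)/def2-SVP, in electronic energy in the gas phase, raises the barrier, counted from the minimum at the reactant end of the path, by 2.0 kcal/mol. For the closed product it gives a reaction energy of 20.0 kcal/mol in electronic energy between the minima at the two ends of the path at M06-2X/def2-TZVP//B3LYP-D3(BJ)/def2-SVP in the gas phase.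

With the third, going from B3LYP-D3(BJ)/def2-SVP to ωB97M-V/def2-TZVP//B3LYP-D3(BJ)/def2-SVP, in electronic energy in the gas phase, moves the barrier, counted from the minimum at the reactant end of the path, by 0.3 kcal/mol, which counts as about the same. Here the calculation gives a reaction energy of 17.1 kcal/mol in electronic energy between the minima at the two ends of the path at ωB97M-V/def2-TZVP//B3LYP-D3(BJ)/def2-SVP in the gas phase.

Set side by side for this one saddle point, with the saddle point and the minima on both sides kept as optimised at B3LYP-D3(BJ)/def2-SVP, the barrier in electronic energy above the minimum at the reactant end of the path in the gas phase comes to 50.7 kcal/mol at B3LYP/def2-SVP, 52.5 kcal/mol at M06-2X/def2-TZVP, 50.2 kcal/mol at ωB97M-V/def2-TZVP and 50.5 kcal/mol at B3LYP-D3(BJ)/def2-SVP.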